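Look at what sits on the reacting atoms. In `FC(F)(F)[C:9]#[N+:3][O-:2]` the carbon C9 carries a trifluoromethyl group, and in `[CH:9]#[N+:3][O-:2]` the same carbon carries a hydrogen atom. Both nitrile oxides meet the same alkyne, `COc1ccc(C[C:5]#[CH:6])cc1`, where C6 is the terminal carbon with its hydrogen and C5 carries the methylene that leads to the methoxyphenyl ring. Here is the trifluoromethyl member as drawn: `FC(F)(F)[C:9]#[N+:3][O-:2].COc1ccc(C[C:5]#[CH:6])cc1>>COc1ccc(C[c:5]2[c:9](C(F)(F)F)[n:3][o:2][cH:6]2)cc1`. Which bonds must form? C9-C5 forms and O2-C6 forms, and the new ring holds five atoms: C5, C9, N3, O2 and C6. What you changed stands directly on an atom that gains a bond, and the methylene on C5 ends up on the neighbouring ring atom.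

What would you predict from the structures alone? The forecaster reasoned that two effects would pull against each other. It reasoned that the trifluoromethyl group should lower the empty orbitals of the nitrile oxide and strengthen the interaction with the filled orbital of the alkyne. The forecaster expected a cost for bending the linear nitrile oxide, and it expected the group on C9 to press against the benzyl group on C5. The forecaster judged that these costs would outweigh the electronic gain. The forecaster concluded that the hydrogen member should have the lower barrier, and it guessed a figure for the gap.

What follows is electronic energy at ωB97M-V/def2-TZVP on geometries from B3LYP-D3(BJ)/def2-SVP in the gas phase wherever nothing else is named, with each barrier counted from the separated molecules. First the direction: the blind forecast that the hydrogen member would have the lower barrier does not hold: the barrier in electronic energy above the separated molecules at ωB97M-V/def2-TZVP//B3LYP-D3(BJ)/def2-SVP in the gas phase for the hydrogen member, 15.5 kcal/mol, is higher than that for the trifluoromethyl member, 12.2 kcal/mol. The blind forecast of 2.5 kcal/mol for the gap by which the hydrogen member would lie below the other, both barriers taken in electronic energy above the separated molecules at ωB97M-V/def2-TZVP//B3LYP-D3(BJ)/def2-SVP in the gas phase, came out 5.8 kcal/mol too large. Read from one member to the other in the calculation, the barrier in electronic energy above the separated molecules at ωB97M-V/def2-TZVP//B3LYP-D3(BJ)/def2-SVP in the gas phase of the trifluoromethyl member lies 3.3 kcal/mol below that of the hydrogen member. The geometries come with an energy of their own: the barrier in electronic energy above the separated molecules at B3LYP-D3(BJ)/def2-SVP in the gas phase for the hydrogen member, 11.3 kcal/mol, is higher than that for the trifluoromethyl member, 7.2 kcal/mol.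

Now the transition states, with a word on the terms: the charges are IAO charges and the bond orders are of Wiberg's kind, in the IAO basis, at B3LYP-D3(BJ)/def2-SVP. What kind of transition state do you find? The transition state is early in both members. Take the two forming bonds in the member that carries the new group: C9-C5 and O2-C6 are about equally far along at the transition state of the trifluoromethyl member. Set side by side, the two members are about the same in the mean share of their change in bond order that the two forming bonds have made, the charge on C5, the charge on C6 and the synchronicity, all at the transition state.

Where does the step end? The trifluoromethyl member ends in `COc1ccc(Cc2conc2C(F)(F)F)cc1`, and the hydrogen member ends in `COc1ccc(Cc2cnoc2)cc1`. The reaction energy in electronic energy between the separate, relaxed molecules of the two sides at ωB97M-V/def2-TZVP//B3LYP-D3(BJ)/def2-SVP in the gas phase for the trifluoromethyl member, -90.8 kcal/mol, is lower than that for the hydrogen member, -83.5 kcal/mol.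

Back to the atom that bears the change. What charge do you find there? The charge on C9 at the transition state of the hydrogen member, -0.14 e, is more negative than that at the transition state of the trifluoromethyl member, -0.06 e. And at O2, the other end of the nitrile oxide? The charge on O2 at the transition state of the trifluoromethyl member, -0.26 e, is more positive than that at the transition state of the hydrogen member, -0.30 e. Does the charge on O2 go along with the barrier in this pair?

In this pair the lower barrier in electronic energy above the separated molecules at ωB97M-V/def2-TZVP//B3LYP-D3(BJ)/def2-SVP in the gas phase goes with the less negative charge on O2 at the transition state.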